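`CO[C:9](=[CH2:1])[O:3][CH2:5][C:2](c1ccco1)=[CH2:4]>>CO[C:9]([CH2:1][CH2:4][C:2](c1ccco1)=[CH2:5])=[O:3]`

`CO[C:9](=[CH2:1])[O:3][CH2:5][C:2](C(=O)N(C)C)=[CH2:4]>>CO[C:9]([CH2:1][CH2:4][C:2](C(=O)N(C)C)=[CH2:5])=[O:3]`

The pair shown is made of two reactions of a single class: from left to right as drawn, a Claisen-type [3,3]-sigmatropic rearrangement of an allyl vinyl or allyl aryl ether, sulfide or amine each time.

The single change between the two structures is the group on C2: a 2-furyl ring, bonded through the ring carbon next to its oxygen, in the 2-furyl member, and a dimethylcarbamoyl group, bonded through its carbonyl carbon, in the dimethylcarbamoyl member. On the left-hand side of each reaction stands an ether in which O3 links C9, the carbon that carries a methoxy group and the methylene C1, to the methylene C5 of an allyl unit ending in the methylene C4. On the right-hand side stands a methyl ester with C9 as its carbonyl carbon and O3 as its carbonyl oxygen; its chain holds C1, C4 and C2 in a row, and C5 is a terminal methylene. In both members C1-C4 forms and O3-C5 breaks. C9-O3 rises to a double bond and C5-C2 rises to a double bond, while C1-C9 drops to a single bond and C2-C4 drops to a single bond. On each side the varied group stands on C2, an atom whose bonds change: on the left-hand side C2 is the inner carbon of the allyl unit, and on the right-hand side it is the alkene carbon bonded to C4 and C5.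

Reaction energies are ranked with their signs, the more negative being the lower, and not ranked at 1.0 kcal/mol or less apart; structures are not part of the comparison: reactants and products are the gas-phase ones in both media; for both members the reaction energy is taken between the reactant and the product, each at its lowest located minimum, right-hand side less left-hand side; the four reaction energies are electronic energies, computed at B3LYP-D3(BJ)/def2-SVP.

In the gas phase the 2-furyl member shows a reaction energy of -37.0 kcal/mol, the dimethylcarbamoyl member one of -38.2 kcal/mol; the dimethylcarbamoyl member's reaction energy is the lower of the two, by 1.2 kcal/mol.

The 2-furyl member has a reaction energy of -37.2 kcal/mol in a conductor-like polarizable continuum model of toluene, the dimethylcarbamoyl member one of -38.1 kcal/mol, 0.9 kcal/mol from each other: no lower member is named.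

The dimethylcarbamoyl member's reaction energy less the 2-furyl member's equals the energy of an exchange on paper, in which the dimethylcarbamoyl member's reaction runs forwards and the 2-furyl member's backwards.

As the medium changes, the 2-furyl member's reaction energy shifts by -0.2 kcal/mol, the dimethylcarbamoyl member's by +0.1 kcal/mol: the difference goes from -1.2 kcal/mol to -0.9 kcal/mol, a change of 0.3 kcal/mol.

In this class, where 1,477 pairs of 1,515 reactions are counted, the median shift of a reaction energy is 0.6 kcal/mol in size, the median change of a difference 0.3 kcal/mol; eight in ten differences change by 0.6 kcal/mol or less; a lower member can be named in the gas phase in 1,083 pairs: in the conductor-like model of toluene the same member is lower in 1,015, the other in none, and the call is too close in 68; that count includes this pair.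

For a pair of the class that was not counted, take the difference as it stands in the gas phase and use that value in the conductor-like model of toluene: eight pairs out of ten stay within 0.6 kcal/mol; in 1,015 of the 1,083 ranked pairs the lower member stays the same; one reaction energy alone shifts by 0.6 kcal/mol in the median, at least double the 0.3 kcal/mol of a difference; what is measured is the change of medium, not the error of the continuum model.

This pair's own difference changes by 0.3 kcal/mol between the two settings, within the rule's 0.6 kcal/mol; the dimethylcarbamoyl member lies lower in the gas phase, while in the conductor-like model of toluene no lower member can be named.

How often such an estimate holds was counted on some computed cases of the class; for further cases it may hold less often.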